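`COC(=O)[C@@:1]12C[C@H]([Se]C)[C@@H:3]([CH:4]=[N:9]1)[N:7]=[N:8]2`

A methyl ester group sits on C1 and a hydrogen on C3, the two bridgehead carbons of the bicyclic reactant in `COC(=O)[C@@:1]12C[C@H]([Se]C)[C@@H:3]([CH:4]=[N:9]1)[N:7]=[N:8]2>>COC(=O)[C:1]1=[N:9][CH:4]=[CH:3][C@@H]([Se]C)C1.[N:7]#[N:8]`. As drawn, from left to right, this step is a retro-Diels-Alder loss of dinitrogen from the bicyclic adduct of an azine and an alkene. Besides the ester group, C1 is bonded to N8, N9 and a methylene carbon. Besides its hydrogen, C3 is bonded to N7, C4 and the carbon that bears the methylselanyl group, and this carbon is joined to the methylene carbon. Three bridges of two atoms each link the bridgeheads: the azo unit N7 and N8, the imine unit C4 and N9, and the two saturated carbons. C1-N8 breaks and N7-C3 breaks, so N7 and N8 leave as dinitrogen, in which N8-N7 is a triple bond. C1-N9 rises to a double bond, C3-C4 rises to a double bond, and C4-N9 drops to a single bond. The organic product is a single six-membered ring with N9 as its one nitrogen; C1 now has three neighbours, and C3 and C4 each bear one hydrogen. Counted from the reactant at its lowest located minimum: electronic energies, gas phase, geometries from B3LYP-D3(BJ)/def2-SVP throughout. Between B3LYP-D3(BJ)/def2-SVP and ωB97M-V/def2-TZVP this step's barrier moves by +3.5 kcal/mol: from 6.7 kcal/mol to 10.2 kcal/mol. The 376 steps of its class computed alike show +3.3 kcal/mol in the median for that change, eight of ten between +2.8 kcal/mol and +3.8 kcal/mol: this step lies inside that span. A next step of this class computed alike: its barrier at B3LYP-D3(BJ)/def2-SVP plus the class's median, give or take 0.5 kcal/mol, is what to expect at ωB97M-V/def2-TZVP: it held in eight of ten or more of these steps. Taken as it is, this step's barrier at B3LYP-D3(BJ)/def2-SVP misses the one at ωB97M-V/def2-TZVP by 3.5 kcal/mol; the sum with the median, 10.0 kcal/mol, is 0.2 kcal/mol off, within the allowance. This step is one of the 376 steps counted.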